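`Cc1cc(OC2C[CH2:2][N:1]([C:3](=[O:5])[NH:6][c:7]3ncc(Cl)s3)[CH2:4]C2)ccc1Cl`

The part that moves is C3-N1, the bond from the carbonyl carbon to the nitrogen of a piperidine ring. Here is the whole molecule: `Cc1cc(OC2C[CH2:2][N:1]([C:3](=[O:5])[NH:6][c:7]3ncc(Cl)s3)[CH2:4]C2)ccc1Cl`. C3 also carries O5 and N6, N6 leads to C7 of a chlorothiazole ring, and the far end of the piperidine holds an aryloxy group. The motion is a rotation about the carbon-nitrogen bond of a urea. Ring carbons C2 and C4 both sit on N1 and swing with it. OrbMol v2, a neural network potential, gave the structures and energies.

Before any numbers, the forecaster reasoned from the drawing alone. The barrier had to come from losing the donation of the N1 lone pair into the carbonyl, and in a urea N6 shares that job, which should put it under a simple amide. But the electron-poor chlorothiazole pulls the N6 lone pair away, leaving the carbonyl leaning on N1 and pushing the barrier somewhat above an ordinary urea. Part of that increase should be paid back at the saddle, as one ring methylene stops pressing toward the N6 hydrogen side. The aryl urea part ought to stay flat throughout, perhaps held by a contact between O5 and the thiazole sulfur, and it can donate harder once N1 turns away. At the saddle, the forecaster pictured the piperidine standing across the urea plane, with N1 pyramidal and C3-N1 stretched almost to a single bond. The two ends only swap C2 and C4, equivalent ring carbons with the aryloxy group far away, so the energy change should come to nothing.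

Now the calculation. Barriers start at the start and are given as gas-phase electronic energy. The step carries a barrier of 9.9 kcal/mol. Only one starting conformer was followed. On the barrier the forecaster said 12.5 kcal/mol, which is 2.6 kcal/mol too high. At the outset C4 stands on the side of O5, and at the finish C2 does. C4 and C2 are alike in the drawing, so any gap between the ends comes from the shape of the rest. The step ends 1.1 kcal/mol below its start. That leaves 11.0 kcal/mol for the reverse step. For end minus start the guess was 0.0 kcal/mol, 1.1 kcal/mol too high.

On to the geometry. C3-N1 is 1.36 Å at the outset, 1.43 Å at the top and 1.36 Å at the finish. The forecast of 1.45 Å for the axis at the saddle point was 0.02 Å too long. The sum of the three bond angles at N1 moves from 358° through about 335° at the top to 360°. At the top the dihedral angle O5-C3-N1-C4 comes to 62°; it is about -10° at the outset and about 180° at the finish. The torsion O5-C3-N1-C2 is about -175° at the outset, -64° at the top and about 0° at the finish. At the top both groups on N1 lean toward O5, one on each face of the carbonyl plane. At the outset C3-O5 is 1.22 Å, at the top 1.21 Å, at the finish 1.22 Å. At the top C3-N6 comes to 1.36 Å; it is 1.38 Å at the outset and 1.38 Å at the finish. The tilt about C3-N6, counted from flat, is about 0° at all three points. A second saddle point, with the pyramid at nitrogen inverted, was not sought. One last note for my own file, on where all these energies and shapes come from. The potential was fitted to ωB97M-V/def2-TZVPD.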